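The bonds to be made and broken can be read from the drawn reaction `C[C:3]#[N+:9][CH-:10][C:5](C(F)F)=[C:7](C)[CH3:2]>>C/[CH:3]=[N:9]/[CH:10]=[C:5](/C(F)F)[C:7](C)=[CH2:2]`: H2-C3 forms and H2-C2 breaks. The step drawn here, read from left to right, is a [1,6] shift of hydrogen from a methyl group, cis to the dipole on the far carbon of the vinyl group, to the nitrile carbon of a C-vinyl nitrile ylide, giving a 2-azatriene.

On the left, C3 carries a methyl group and is triply bonded to N9, which bears the formal positive charge, while the neighbouring C10 bears the formal negative charge. C10 is bonded to C5, which carries the difluoromethyl group and is double-bonded to C7. C7 carries two methyl groups, and C2 is the carbon of one of them, with H2 bound to it. The chain between the two ends of the shift runs C2, C7, C5, C10, N9, C3. On the right, C3 holds the former H2, C2 is a methylene end on C7, and the formal charges are gone. C2-C7 rises to a double bond, C5-C10 rises to a double bond, C7-C5 drops to a single bond, and C3-N9 drops to a double bond.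

How high is the barrier to moving H2 from C2 to C3? How does that height depend on the kind of energy quoted, and on the level of theory applied to the same geometries? And on what energy does the step end?

To put a number on the height, here the level is ωB97M-V/def2-TZVP//B3LYP-D3(BJ)/def2-SVP in the gas phase, energies are told in electronic energy and a barrier is measured from the reactant at its lowest located minimum, save where something else is named. For the passage of H2 between the two carbons, the calculation gives a barrier of 12.1 kcal/mol at ωB97M-V/def2-TZVP//B3LYP-D3(BJ)/def2-SVP in the gas phase, in electronic energy, above the reactant at its lowest located minimum.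

The same saddle point carries other numbers as well, one for each kind of energy. With zero-point energy included, the saddle point stands at a barrier of 10.1 kcal/mol at ωB97M-V/def2-TZVP//B3LYP-D3(BJ)/def2-SVP in the gas phase, in electronic energy with zero-point energy, above the reactant at its lowest located minimum. As a shift, going from electronic energy to electronic energy with zero-point energy at B3LYP-D3(BJ)/def2-SVP in the gas phase lowers the barrier, counted from the reactant at its lowest located minimum, by 2.0 kcal/mol. Enthalpy is the next kind, and here the step has a barrier of 9.1 kcal/mol at ωB97M-V/def2-TZVP//B3LYP-D3(BJ)/def2-SVP in the gas phase, in enthalpy, above the reactant at its lowest located minimum. Seen as a shift, going from electronic energy to enthalpy at B3LYP-D3(BJ)/def2-SVP in the gas phase lowers the barrier, counted from the reactant at its lowest located minimum, by 3.0 kcal/mol. Free energy comes next, with a barrier of 12.2 kcal/mol at ωB97M-V/def2-TZVP//B3LYP-D3(BJ)/def2-SVP in the gas phase, in free energy (harmonic, 1 atm), above the reactant at its lowest located minimum. For this kind, going from electronic energy to free energy (harmonic, 1 atm) at B3LYP-D3(BJ)/def2-SVP in the gas phase moves the barrier, counted from the reactant at its lowest located minimum, by 0.1 kcal/mol: the two values count as about the same.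

The treatment of low modes after Grimme gives each vibration an entropy between that of a harmonic oscillator and that of a free rotor, closer to the rotor the softer the vibration, while zero-point energy and enthalpy stay harmonic. Treated in this way, the step shows a barrier of 11.4 kcal/mol at ωB97M-V/def2-TZVP//B3LYP-D3(BJ)/def2-SVP in the gas phase, in free energy (low modes after Grimme, 1 atm), above the reactant at its lowest located minimum. As a shift, going from electronic energy to free energy (low modes after Grimme, 1 atm) at B3LYP-D3(BJ)/def2-SVP in the gas phase moves the barrier, counted from the reactant at its lowest located minimum, by 0.7 kcal/mol: the two values count as about the same.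

The standard state is the last term to vary. The harmonic treatment then has a barrier of 12.2 kcal/mol at ωB97M-V/def2-TZVP//B3LYP-D3(BJ)/def2-SVP in the gas phase, in free energy (harmonic, 1 M), above the reactant at its lowest located minimum. The low-mode treatment has a barrier of 11.4 kcal/mol at ωB97M-V/def2-TZVP//B3LYP-D3(BJ)/def2-SVP in the gas phase, in free energy (low modes after Grimme, 1 M), above the reactant at its lowest located minimum.

The level of theory is the other question. Level after level on the same structures (the saddle point and the minima on both sides, from B3LYP-D3(BJ)/def2-SVP), the barrier in electronic energy above the reactant at its lowest located minimum in the gas phase reads 10.1 kcal/mol at B3LYP-D3(BJ)/def2-SVP, 11.9 kcal/mol at B3LYP/6-31G(d), 11.2 kcal/mol at B3LYP-D3(BJ)/def2-TZVP, 12.7 kcal/mol at M06-2X/6-311+G(d,p) and 12.1 kcal/mol at ωB97M-V/def2-TZVP. Each of the other levels also has its own shift against the level of the geometry. To begin with, in electronic energy in the gas phase, the change from B3LYP-D3(BJ)/def2-SVP to B3LYP/6-31G(d)//B3LYP-D3(BJ)/def2-SVP raises the barrier, counted from the reactant at its lowest located minimum, by 1.8 kcal/mol. Next, in electronic energy in the gas phase, the change from B3LYP-D3(BJ)/def2-SVP to B3LYP-D3(BJ)/def2-TZVP//B3LYP-D3(BJ)/def2-SVP raises the barrier, counted from the reactant at its lowest located minimum, by 1.1 kcal/mol. Finally, in electronic energy in the gas phase, the change from B3LYP-D3(BJ)/def2-SVP to M06-2X/6-311+G(d,p)//B3LYP-D3(BJ)/def2-SVP raises the barrier, counted from the reactant at its lowest located minimum, by 2.6 kcal/mol.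

What remains is where the step leads. The step has a reaction energy of -21.0 kcal/mol at B3LYP-D3(BJ)/def2-SVP in the gas phase, in electronic energy, between the minima at the two ends of the path. It also has a reaction energy of -26.8 kcal/mol at ωB97M-V/def2-TZVP//B3LYP-D3(BJ)/def2-SVP in the gas phase, in electronic energy, between the minima at the two ends of the path.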